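`C[S:2]c1cc(F)cc(F)c1.C[C:1](=[O:4])[O:3][OH:9]`

As drawn, the sulfur atom S2 carries two groups: a methyl group and a phenyl ring with two fluorine atoms, each meta to the ring carbon bonded to S2. In the other molecule, peracetic acid, a methyl group sits on the carbonyl carbon C1. C1 also bears the doubly bonded oxygen O4 and the singly bonded oxygen O3; O3 is bonded to O9, and O9 bears the hydrogen H9. The reaction is `C[S:2]c1cc(F)cc(F)c1.C[C:1](=[O:4])[O:3][OH:9]>>C[S@:2](c1cc(F)cc(F)c1)=[O:9].C[C:1]([OH:4])=[O:3]`. The step drawn here, read from left to right, is an oxidation of a sulfide or thiophene at sulfur by a peracid.

The sulfur atom bears no oxygen on the left of the arrow. Two bonds form, S2-O9 and H9-O4, and two break, O9-O3 and O9-H9. The oxygen that arrives at sulfur is therefore the outer atom of the peroxide link, the one that carries H9, and the inner atom O3 stays on C1. The hydrogen H9 passes between two oxygen atoms of the peracid, O9 and O4, and neither S2 nor the sulfide's carbon atoms bond to it. O3-C1 rises to a double bond, and C1-O4 drops to a single bond. The two bonds from S2 to carbon, the ring with its fluorine atoms, and the methyl group on C1 are drawn alike on both sides of the arrow. New in the products are the sulfur-oxygen double bond of the sulfoxide, with a defined configuration drawn at S2, and the hydroxyl group on C1 of acetic acid.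

Gas phase, electronic energies, barriers from the separated molecules; the geometries come from B3LYP-D3(BJ)/def2-SVP. The barrier of this step: 22.1 kcal/mol at M06-2X/def2-TZVP; 18.4 kcal/mol at ωB97M-V/def2-TZVP; the move, -3.7 kcal/mol. The 56 steps of its class computed alike show -3.1 kcal/mol in the median for that change, eight of ten between -3.6 kcal/mol and -2.9 kcal/mol: this step lies under the lower end of that span. In eight of ten or more of these steps the class's median, added to the barrier at M06-2X/def2-TZVP, gave the barrier at ωB97M-V/def2-TZVP to within 0.5 kcal/mol: on a next step of the class computed alike allow for that much. On this step itself 22.1 kcal/mol with the median added gives 19.0 kcal/mol, 0.6 kcal/mol from the 18.4 kcal/mol at ωB97M-V/def2-TZVP: outside that allowance.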